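In `Fc1ccccc1-c1cccc[n:9]1.C[C:2](=[O:7])[O:5][OH:8]>>Fc1ccccc1-c1cccc[n+:9]1[O-:8].C[C:2]([OH:7])=[O:5]` the bonds to make are N9-O8 and H8-O7, and the bonds to break are O8-H8 and O8-O5. The step drawn here, read from left to right, is an oxidation of a pyridine at nitrogen to its N-oxide by a peracid.

On the left, `Fc1ccccc1-c1cccc[n:9]1` is two six-membered rings joined by one carbon-carbon bond: a pyridine ring that holds N9, and a benzene ring that bears one fluorine. N9 has two ring carbons as neighbours, carries no hydrogen and has no formal charge. One of those neighbours holds the fluorophenyl group, and the other holds only a hydrogen. The fluorine stands on the benzene carbon next to the one that joins the rings.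

The partner, `C[C:2](=[O:7])[O:5][OH:8]`, is peracetic acid. C2 carries a methyl group, has a double bond to O7 and a single bond to O5, and O5 is joined to O8, which holds H8.

On the right, `[O-:8][n+:9]1ccccc1-c1ccccc1F` has O8 as a lone oxygen on N9, with a formal positive charge on N9 and a formal negative charge on O8. O8 passes from O5 to N9, and H8 passes from O8 to O7.

The second product, `C[C:2](=[O:5])[OH:7]`, is acetic acid, with the methyl group on C2. O5-C2 rises to a double bond, and C2-O7 drops to a single bond. The carbonyl oxygen of the peracid is O7; the carbonyl oxygen of the acid is O5, and O7 is now its hydroxyl oxygen.

The energies are electronic, in the gas phase; reaction energies are differences between the separate, relaxed molecules of the two sides; only the level of the energy changes: the geometries are those of B3LYP-D3(BJ)/def2-SVP. From B3LYP-D3(BJ)/def2-SVP to ωB97M-V/def2-TZVP this step's reaction energy goes from -23.5 kcal/mol to -19.9 kcal/mol; that is a shift of +3.6 kcal/mol. Within the class, over 58 counted steps, shifts run from +3.8 kcal/mol to +5.0 kcal/mol in eight cases of ten, with a median of +4.1 kcal/mol; this step, one of those counted, lies under that span. For a further step of this class, the reaction energy at ωB97M-V/def2-TZVP is estimated as the one at B3LYP-D3(BJ)/def2-SVP plus 4.1 kcal/mol, give or take 0.9 kcal/mol, as far as that span reaches from the median; the margin is on the shift between the two levels alone, not on how accurate either level is. This step by the rule: -23.5 kcal/mol plus 4.1 kcal/mol comes to -19.4 kcal/mol; at ωB97M-V/def2-TZVP the calculation gives -19.9 kcal/mol; the difference, 0.5 kcal/mol, is inside the margin; a step beyond the span's end nearer the median can still lie inside the margin, which is the span's longer side.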